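`C[CH:6]1[C:8](=O)[O:5][CH2:12]1>>C[CH:6]=[CH2:12].O=[C:8]=[O:5]` is the first reaction, and `[H]/N=[C:9](\C)[N+:11]([O-:7])=[C:3]=C>>[H]/N=[C:9](\C)[C:3](=C)[N:11]=[O:7]` is the second reaction. They share no molecule and no atom label. Each is read from its drawing before any energy is asked for.

What goes into the first reaction? One molecule, `C[CH:6]1[C:8](=O)[O:5][CH2:12]1`. It is a lactone with a ring of four atoms, three carbons and one oxygen. C8 is the carbonyl carbon, bonded within the ring to O5 and to C6 and outside the ring to another oxygen. C6 bears a methyl group and a hydrogen. C12 is a methylene group that links C6 to O5.

Which bonds change in it? In the lactone C6-C8 breaks and C12-O5 breaks; these two ring bonds share no atom. The other two ring bonds remain and change their order: C6-C12 rises to a double bond and C8-O5 rises to a double bond. No bond forms. At the transition state the reacting atoms form a ring of four atoms.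

What is there at the end that was not there at the start? `C[CH:6]=[CH2:12]` is propene, with the methyl group still on C6 and a double bond from C6 to C12. `O=[C:8]=[O:5]` is carbon dioxide, in which C8 holds both O5 and the former carbonyl oxygen by double bonds. The ring is gone, and its four atoms are shared out between the two fragments.

How high is the barrier to this cleavage, and how does it read in each kind of energy? The level is ωB97M-V/def2-TZVP on geometries from B3LYP-D3(BJ)/def2-SVP in the gas phase throughout; each barrier is counted from the minimum at the reactant end of the path. Zero-point and thermal terms come from the frequencies at B3LYP-D3(BJ)/def2-SVP, at 298.15 K. From electronic energy to free energy, the first reaction's barrier in kcal/mol reads 44.6, 41.8 (zero-point energy added), 42.1 (enthalpy), 41.4 (free energy, harmonic, 1 atm), 41.5 (free energy, low modes after Grimme, 1 M).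

What goes into the second reaction? Again one molecule, `[H]/N=[C:9](\C)[N+:11]([O-:7])=[C:3]=C`, this time an open chain. C9 is an imine carbon: it is double-bonded to a nitrogen that bears a hydrogen, it bears a methyl group, and its remaining bond goes to N11. N11 carries a formal positive charge, and O7, singly bonded to it, carries a formal negative charge. N11 is also double-bonded to C3, and C3 is double-bonded to a terminal methylene group; two double bonds meet at C3.

Which bonds change in it? C3-C9 forms and C9-N11 breaks: the imine carbon, with its methyl group and its nitrogen, leaves N11 and arrives at the neighbouring C3. C3-N11 drops to a single bond and N11-O7 rises to a double bond. At the transition state three of the four labelled atoms form a ring, and a bond that changes lies outside it.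

What is there at the end? `[H]/N=[C:9](\C)[C:3](=C)[N:11]=[O:7]`, built from the same atoms in a new order. C3 is now bonded to C9 and to N11 and keeps its double bond to the methylene group. N11 and O7 make up a nitroso group, and the formal charges of the start are gone. The imine group is drawn the same on both sides.

How high is the barrier to this shift, kind by kind? The barrier of the second reaction, kind by kind, in kcal/mol: 41.2 (electronic energy), 39.3 (with zero-point energy), 39.3 (enthalpy), 39.9 (free energy, harmonic, 1 atm), 39.5 (free energy, low modes after Grimme, 1 M).

Where are the two alike, read off the drawings? Each has four labelled atoms, and in each four bonds among them change. Each molecule bears a methyl group next to a reacting carbon, and that group is untouched throughout.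

Where are they unlike? The labelled atoms of the first reaction are carbons and an oxygen, and those of the second include a nitrogen. The first reaction opens a ring and makes no new bond; the second starts from a chain with formal charges, makes one bond and gives up another. On the count of molecules and on hydrogen, the first reaction turns one molecule into two, the second reaction one into one; in neither is a hydrogen among the atoms whose bonds form or break.

What does zero-point energy do to each barrier? In the calculation, adding zero-point energy moves the first reaction's barrier by -2.8 kcal/mol and the second reaction's by -1.9 kcal/mol: the first reaction's step is the lower by 0.9 kcal/mol.

And the step from enthalpy to free energy? Here going from enthalpy to free energy (harmonic, 1 atm) moves the second reaction's barrier by +0.6 kcal/mol and the first reaction's by -0.7 kcal/mol: the second reaction's step is the higher by 1.3 kcal/mol.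

Where does each zero-point step lie among computed reactions of its own kind? -2.8 kcal/mol is the first reaction's zero-point step; the 1,588 computed reactions in which one molecule ends as more have a median of -4.2 kcal/mol, with the first tenth at -6.1 kcal/mol and the last at -2.3 kcal/mol: it lies between the two tenths. Among the 5,363 computed reactions in which one molecule stays one the zero-point step has a median of -2.2 kcal/mol and its first and last tenth at -3.9 kcal/mol and -0.9 kcal/mol: the second reaction's, -1.9 kcal/mol, lies between these two tenths.

What does the change of standard state do? A move of the standard state from 1 atm to 1 M changes neither free-energy barrier: one species goes in and one saddle point comes out in each reaction.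

Which barrier stands above the other at the two ends of the walk? Between the two reactions, the first reaction's barrier is the higher in both: by 3.4 kcal/mol in electronic energy and by 2.0 kcal/mol in free energy (low modes after Grimme, 1 M), a gap narrower by 1.4 kcal/mol.

How often does a pair of this kind order its zero-point steps this way? The zero-point step is the lower for the reaction whose molecule ends as more, as in 66 of 100 pairs of this kind.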